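A methyl ester group and a meta-nitrophenyl group flank the reacting atoms in `CO[C:6](=[O:3])[CH-:4][N+:9]#[C:8]c1cccc([N+](=O)[O-])c1>>CO[c:6]1[o:3][c:8](-c2cccc([N+](=O)[O-])c2)[n:9][cH:4]1`.

As drawn, from left to right, this step is a ring closure of a C-acyl nitrile ylide to an oxazole.

What is the molecule on the left? It is an open chain with two formal charges on neighbouring atoms. C4 is a carbon with one hydrogen and a formal minus charge, and N9 carries a formal plus charge and a triple bond to C8. The ester group stands on C4 through its carbonyl carbon C6, whose oxygen O3 is drawn as a double-bonded carbonyl oxygen. C6 also bears the methoxy group. C8 bears the meta-nitrophenyl group.

What is the molecule on the right? It is an oxazole, a five-membered ring with one oxygen and one nitrogen. The methoxy group now stands on a ring carbon next to the ring oxygen, and the meta-nitrophenyl group stands on the ring carbon between the oxygen and the nitrogen.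

Which bond is new? C8-O3 forms, and it closes the ring. The carbonyl oxygen O3 is the ring oxygen on the right.

Which bonds are gone? No pair of atoms loses its bond altogether as drawn. With the ring written in alternating single and double bonds, C6-O3 drops to a single bond, C4-C6 rises to a double bond, and C8-N9 drops to a double bond.

Where do the formal charges stand on the right? C4 and N9 carry none.

The level is B3LYP-D3(BJ)/def2-SVP in the gas phase, for geometries and harmonic frequencies too; the two reaction energies told here are taken between the reactant and the product, each at its lowest located minimum, as the product side's energy less the reactant side's; throughout this class one molecule becomes another.

The correction of this step is +1.9 kcal/mol: its reaction energy is -24.6 kcal/mol in electronic energy and -22.7 kcal/mol with zero-point energy.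

Every vibration keeps some energy even at absolute zero, its zero-point energy, and the correction is the change of that energy; no molecule is gained or lost here, so the correction reflects stiffer or softer vibrations, not more or fewer of them.

Leaving the class aside and counting all 17,607 computed steps in which one molecule becomes another, none larger than 26 non-hydrogen atoms, the corrections centre on a median of 0.0 kcal/mol, with four in five between -0.9 kcal/mol and +1.9 kcal/mol; a step of an unknown class can go by the rule by the count of molecules: its electronic reaction energy alone, with a margin of 1.9 kcal/mol.

For the 54 steps counted in this class alone the correction has a median of +2.2 kcal/mol and spans +1.8 kcal/mol to +2.5 kcal/mol in four cases of five; this step's own correction lies inside that range.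

The class's own rule puts the reaction energy with zero-point energy of a further step of the class at its electronic reaction energy plus 2.2 kcal/mol, margin 0.4 kcal/mol (how far that range reaches from its median: at least four in five of the counted steps stay within that margin); the margins told here describe the correction's spread, not the reaction energy's accuracy.

Worked on this step, the rule by the count of molecules keeps -24.6 kcal/mol; the calculation has -22.7 kcal/mol; the two lie 1.9 kcal/mol apart, inside the count's margin of 1.9 kcal/mol.

The class's rule yields -24.6 kcal/mol plus 2.2 kcal/mol, that is -22.4 kcal/mol, and leaves 0.3 kcal/mol to the computed -22.7 kcal/mol: inside the class's margin of 0.4 kcal/mol; here the class's rule comes nearer.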